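Two bonds have to be made in `C=CC[N+:1](=[CH2:4])[O-:9].CC(=O)N(C)[CH:6]=[CH2:7]>>C=CC[N:1]1[CH2:4][CH2:7][C@@H:6](N(C)C(C)=O)[O:9]1`: C4-C7 and O9-C6. I write them down and commit to them. C4-N1 drops to a single bond. C7-C6 drops to a single bond. Now I check the atoms. C4 is the methylene end on N1, and O9 is the other neighbour of N1 that reacts. C7 is the methylene end of the alkene, and C6 carries the amide nitrogen. I walk around the product: N1, C4, C7, C6, O9, and back to N1. That is a ring of five atoms. The allyl group stays on N1, and its double bond is untouched.

As drawn, from left to right, this step is a 1,3-dipolar cycloaddition of a nitrone to an alkene.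

Good, the step is fixed. I take the saddle point and the minima on both sides as optimised at B3LYP-D3(BJ)/def2-SVP, in the gas phase. The saddle point is endo, and its reacting atoms form a ring of five atoms. Every other level is a single point on these structures. That leaves me with open questions. How high is the barrier at the geometry's own level? What does each other level give for this saddle point? How far does each of those numbers lie from the geometry's own?

Before I touch an energy, I fix the setting, unless another is named: electronic energy, B3LYP-D3(BJ)/def2-SVP, the gas phase, with a barrier measured from the separated molecules. My starting point is a barrier that comes to 6.0 kcal/mol above the separated molecules, in electronic energy at B3LYP-D3(BJ)/def2-SVP in the gas phase.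

Now I keep the structures and change the level. The opening single point gives a barrier that comes to 15.9 kcal/mol above the separated molecules, in electronic energy at B3LYP/6-31G(d)//B3LYP-D3(BJ)/def2-SVP in the gas phase. The next one yields a barrier that comes to 16.5 kcal/mol above the separated molecules, in electronic energy at B3LYP/def2-SVP//B3LYP-D3(BJ)/def2-SVP in the gas phase. I turn to another name on my list and find a barrier that comes to 11.9 kcal/mol above the separated molecules, in electronic energy at M06-2X/6-311+G(d,p)//B3LYP-D3(BJ)/def2-SVP in the gas phase. My final single point on the saddle point gives a barrier that comes to 13.3 kcal/mol above the separated molecules, in electronic energy at ωB97M-V/def2-TZVP//B3LYP-D3(BJ)/def2-SVP in the gas phase.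

Now the two ends of the path, product against reactants. I begin at the geometry's own level, with a -30.9 kcal/mol reaction energy between the separate, relaxed molecules of the two sides, in electronic energy at B3LYP-D3(BJ)/def2-SVP in the gas phase. The opening single point has a -26.9 kcal/mol reaction energy between the separate, relaxed molecules of the two sides, in electronic energy at B3LYP/6-31G(d)//B3LYP-D3(BJ)/def2-SVP in the gas phase. The next has a -25.0 kcal/mol reaction energy between the separate, relaxed molecules of the two sides, in electronic energy at B3LYP/def2-SVP//B3LYP-D3(BJ)/def2-SVP in the gas phase. The third has a -34.7 kcal/mol reaction energy between the separate, relaxed molecules of the two sides, in electronic energy at M06-2X/6-311+G(d,p)//B3LYP-D3(BJ)/def2-SVP in the gas phase. The fourth has a -34.7 kcal/mol reaction energy between the separate, relaxed molecules of the two sides, in electronic energy at ωB97M-V/def2-TZVP//B3LYP-D3(BJ)/def2-SVP in the gas phase.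

That settles the reaction energies, and I go back to the saddle point for my last question. I set each barrier beside the geometry's own, one level at a time. In electronic energy in the gas phase, the change from B3LYP-D3(BJ)/def2-SVP to B3LYP/6-31G(d)//B3LYP-D3(BJ)/def2-SVP raises the barrier, counted from the separated molecules, by 9.9 kcal/mol. I stay in the same order, and for the next level, in electronic energy in the gas phase, the change from B3LYP-D3(BJ)/def2-SVP to B3LYP/def2-SVP//B3LYP-D3(BJ)/def2-SVP raises the barrier, counted from the separated molecules, by 10.5 kcal/mol. For the third single point, in electronic energy in the gas phase, the change from B3LYP-D3(BJ)/def2-SVP to M06-2X/6-311+G(d,p)//B3LYP-D3(BJ)/def2-SVP raises the barrier, counted from the separated molecules, by 5.9 kcal/mol. One level remains, and for it, in electronic energy in the gas phase, the change from B3LYP-D3(BJ)/def2-SVP to ωB97M-V/def2-TZVP//B3LYP-D3(BJ)/def2-SVP raises the barrier, counted from the separated molecules, by 7.3 kcal/mol.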